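Question: how high is the barrier for the addition of `NC=O` to `NN=C=O`, and how does that number move when other levels are applied to the same set of optimised structures?

Answer. Start from the structures as drawn, `N[N:7]=[C:2]=O.N[CH:3]=[O:5]>>N[N:7]1[C:2](=O)[O:5][C@H:3]1N`. In `N[N:7]=[C:2]=O` the atom N7 carries an amino group and is joined by a double bond to C2, which in turn holds a doubly bonded oxygen. In `N[CH:3]=[O:5]` the carbon C3 carries an amino group and one hydrogen and is doubly bonded to O5. The product `N[N:7]1[C:2](=O)[O:5][C@H:3]1N` contains both molecules in one ring. Two bonds are new: N7-C3 forms and C2-O5 forms. In the same step N7-C2 drops to a single bond and C3-O5 drops to a single bond, while the second oxygen on C2 stays doubly bonded. At the saddle point the reacting atoms N7, C2, O5 and C3 form a ring of four atoms.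

What does this ring closure cost, counted from the two molecules apart? A convention comes before any energy: what follows is electronic energy at B3LYP-D3(BJ)/def2-SVP in the gas phase wherever nothing else is named, with each barrier counted from the separated molecules. For the geometry's own level the calculation gives a barrier of 17.0 kcal/mol in electronic energy above the separated molecules at B3LYP-D3(BJ)/def2-SVP in the gas phase.

What do the other two levels make of the same optimised structures? Take them one after another. For the next one the calculation gives a barrier of 18.3 kcal/mol in electronic energy above the separated molecules at M06-2X/def2-TZVP//B3LYP-D3(BJ)/def2-SVP in the gas phase. As for the shift, set against B3LYP-D3(BJ)/def2-SVP, M06-2X/def2-TZVP//B3LYP-D3(BJ)/def2-SVP raises the barrier, counted from the separated molecules, by 1.3 kcal/mol, both in electronic energy in the gas phase. For the remaining one the calculation gives a barrier of 17.5 kcal/mol in electronic energy above the separated molecules at ωB97M-V/def2-TZVP//B3LYP-D3(BJ)/def2-SVP in the gas phase. As for its shift, set against B3LYP-D3(BJ)/def2-SVP, ωB97M-V/def2-TZVP//B3LYP-D3(BJ)/def2-SVP moves the barrier, counted from the separated molecules, by 0.5 kcal/mol, which counts as about the same, both in electronic energy in the gas phase.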